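Notes for later, starting from the drawing. In `Fc1c(F)c(F)c([C:1]#[N+:5][CH2-:3])c(F)c1F`, C1 carries a pentafluorophenyl ring and C3 is a bare methylene end; in `C[C:6](C(F)(F)F)=[O:9]`, C6 carries a methyl group and a trifluoromethyl group, and O9 has no other substituent. The product side is `C[C@:6]1(C(F)(F)F)[C:1](c2c(F)c(F)c(F)c(F)c2F)=[N:5][CH2:3][O:9]1`. The step drawn here, read from left to right, is a 1,3-dipolar cycloaddition of a nitrile ylide to a carbonyl group.

The ylide has a carbon-nitrogen triple bond next to its aryl ring, with the formal plus charge on N5 and the formal minus charge on C3, the methylene end bonded to N5. Its partner is a neutral ketone, with C6 doubly bonded to O9. The product carries no formal charges. It is built on a five-membered ring that holds one oxygen, one nitrogen and three carbons.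

Two bonds are new on the product side: C1-C6 and C3-O9. None of the drawn links between atoms is gone. C6-O9 drops to a single bond. The triple bond of the ylide appears in the product as a carbon-nitrogen double bond, and C1 is now an imine carbon bearing the aryl ring. C3 is a methylene group between N5 and O9. C6 now bears four different groups: the methyl group, the trifluoromethyl group, O9 and C1. The drawing gives this centre one configuration.

One set of geometries, optimised at B3LYP-D3(BJ)/def2-SVP, serves both levels; the energies are electronic, in the gas phase; each reaction energy is taken between the separate, relaxed molecules of the two sides. The reaction energy of this step is -60.9 kcal/mol at M06-2X/def2-TZVP, -63.6 kcal/mol at ωB97M-V/def2-TZVP: a shift of -2.7 kcal/mol. For this class (66 counted steps), the median shift is -1.6 kcal/mol, with eight of ten between -2.2 kcal/mol and -1.0 kcal/mol; this step, one of those counted, lies under that span. For a further step of this class, the estimate of the reaction energy at ωB97M-V/def2-TZVP is the value at M06-2X/def2-TZVP less 1.6 kcal/mol; 0.6 kcal/mol is the margin, that span's farthest reach from its median; it is the shift's spread that the margin measures: how near either level comes to the true value is another matter. Applied to this step, the rule turns -60.9 kcal/mol into -62.5 kcal/mol (less 1.6 kcal/mol); the calculation at ωB97M-V/def2-TZVP has -63.6 kcal/mol; the two values lie 1.1 kcal/mol apart, outside the margin; the rule aside, 2.7 kcal/mol separates the value at M06-2X/def2-TZVP from the value at ωB97M-V/def2-TZVP.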